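Let us start with what is drawn on the board, `C/[CH:9]=[CH:3]\[CH2:6][O:4]/[CH:5]=[CH:1]/C(F)(F)F`. C9 carries a methyl group, C1 carries a trifluoromethyl group, and between them runs the chain C9, C3, C6, O4, C5, C1. The product is `C[C@@H:9]([CH:3]=[CH2:6])[C@@H:1](C(F)(F)F)[CH:5]=[O:4]`. C1-C9 forms and O4-C6 breaks. C5-O4 rises to a double bond, and C6-C3 rises to a double bond. C1-C5 drops to a single bond, and C3-C9 drops to a single bond. At the transition state the reacting atoms form a ring of six atoms, and its shape is a boat.

What would one say with the structures alone? The forecaster reasoned that the cost should lie in bending the chain into the cyclic arrangement. It reasoned that two substituted ends meeting would push the barrier up. The forecaster thought the boat would pay an eclipsing cost against a chair. For the reaction energy, the forecaster argued that trading the enol ether for a carbonyl and a new carbon-carbon single bond should release energy. It expected the gain to be trimmed, since the new alkene would be only monosubstituted.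

Now we need a convention: energies are given in electronic energy at ωB97M-V/def2-TZVP//B3LYP-D3(BJ)/def2-SVP in the gas phase, unless something else is named, and a barrier is counted from the reactant at its lowest located minimum. For our saddle point the calculation gives a 37.5 kcal/mol barrier in electronic energy above the reactant at its lowest located minimum at ωB97M-V/def2-TZVP//B3LYP-D3(BJ)/def2-SVP in the gas phase. On the height of the climb, the blind forecast of 33.0 kcal/mol for the barrier in electronic energy above the reactant at its lowest located minimum at ωB97M-V/def2-TZVP//B3LYP-D3(BJ)/def2-SVP in the gas phase came out 4.5 kcal/mol too low. The blind forecast of -15.0 kcal/mol for the reaction energy in electronic energy between the separate, relaxed molecules of the two sides at ωB97M-V/def2-TZVP//B3LYP-D3(BJ)/def2-SVP in the gas phase came out 2.2 kcal/mol too low.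

Next we walk through the kinds of energy. With vibrations included at their ground level we get a 35.7 kcal/mol barrier in electronic energy with zero-point energy above the reactant at its lowest located minimum at ωB97M-V/def2-TZVP//B3LYP-D3(BJ)/def2-SVP in the gas phase. The enthalpy of activation is the enthalpy difference between saddle point and reactant, thermal terms included. Here it comes out as a 35.4 kcal/mol barrier in enthalpy above the reactant at its lowest located minimum at ωB97M-V/def2-TZVP//B3LYP-D3(BJ)/def2-SVP in the gas phase. Then we write down a 37.1 kcal/mol barrier in free energy (harmonic, 1 atm) above the reactant at its lowest located minimum at ωB97M-V/def2-TZVP//B3LYP-D3(BJ)/def2-SVP in the gas phase. Treating the soft vibrations differently leaves us with a 36.5 kcal/mol barrier in free energy (low modes after Grimme, 1 atm) above the reactant at its lowest located minimum at ωB97M-V/def2-TZVP//B3LYP-D3(BJ)/def2-SVP in the gas phase. Changing the standard state, we find a 37.1 kcal/mol barrier in free energy (harmonic, 1 M) above the reactant at its lowest located minimum at ωB97M-V/def2-TZVP//B3LYP-D3(BJ)/def2-SVP in the gas phase.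

Then the other levels on the same geometries: with the saddle point and the minima on both sides kept as optimised at B3LYP-D3(BJ)/def2-SVP, the barrier in electronic energy above the reactant at its lowest located minimum in the gas phase comes to 31.1 kcal/mol at B3LYP-D3(BJ)/def2-SVP, 33.1 kcal/mol at B3LYP/6-31G(d), 37.9 kcal/mol at M06-2X/6-311+G(d,p), 39.2 kcal/mol at M06-2X/6-31G(d) and 37.5 kcal/mol at ωB97M-V/def2-TZVP. Against the geometry's own level, in electronic energy in the gas phase, the change from B3LYP-D3(BJ)/def2-SVP to M06-2X/6-31G(d)//B3LYP-D3(BJ)/def2-SVP raises the barrier, counted from the reactant at its lowest located minimum, by 8.0 kcal/mol. The media come at the end of our list. Going from the gas phase to a conductor-like polarizable continuum model of acetonitrile at B3LYP-D3(BJ)/def2-SVP, in electronic energy, lowers the barrier, counted from the reactant at its lowest located minimum, by 1.3 kcal/mol. Going from the gas phase to the SMD (solvation model based on density) continuum model of toluene at B3LYP-D3(BJ)/def2-SVP, in electronic energy, moves the barrier, counted from the reactant at its lowest located minimum, by 0.3 kcal/mol, which counts as about the same.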